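Question: which bonds change in the step `C[C:1]1=[C:8](N)C[C:5](=O)[O:7]1>>C[C:1](=[O:7])[C@:8]1(N)C[C:5]1=O`, and how high is its barrier?

The bonds change in a ring of four reacting atoms at the saddle point: C1, C8, C5 and O7. In this step a carbon-carbon bond forms, a carbon-oxygen bond breaks, a carbon-oxygen single bond becomes a double bond and a carbon-carbon double bond becomes a single bond; the steps of its class, steps that start from one molecule, taken from a public data set and computed anew, all share this pattern of bonds between the same elements. Membership goes by the changing bonds and by which of them share an atom, not by what else the molecule bears; the largest member has 10 non-hydrogen atoms.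

The reactant `C[C:1]1=[C:8](N)C[C:5](=O)[O:7]1` is a five-membered lactone, a cyclic ester whose ring runs through C1, C8, a methylene carbon, C5 and O7. C1 bears a methyl group and is bonded to the ring oxygen O7. C8 bears an amino group and is joined to C1 by the ring's carbon-carbon double bond. C5 is the carbonyl carbon of the ester group, bonded to O7 on one side and to the methylene carbon on the other, and that methylene carbon links it to C8. In the step, C5-C8 forms between two atoms that share the methylene carbon as a neighbour. C5-O7 breaks, which opens the lactone ring at its ester link. C1-O7 rises to a double bond, and C1-C8 drops to a single bond. The product `C[C:1](=[O:7])[C@:8]1(N)C[C:5]1=O` is a cyclopropanone: its new ring has three atoms, C5, C8 and the methylene carbon, with C5 as the carbonyl carbon. C8 is now a stereocentre that bears the amino group and an acetyl group, whose carbonyl is C1 and O7.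

Both barriers count from the minimum at the reactant end of the path, at B3LYP-D3(BJ)/def2-SVP, with geometries and harmonic frequencies of that level, as an ideal gas at 298.15 K and 1 atm; in this class one molecule passes through the saddle point. To the electronic barrier are added the changes in zero-point energy and thermal enthalpy and the entropy term, which is minus the temperature times the change in entropy. For this step the calculation gives 55.3 kcal/mol in electronic energy and 51.8 kcal/mol in free energy: its correction is -3.5 kcal/mol. By itself the entropy term is -1.2 kcal/mol: on one molecule's way to the saddle point, translation and nearly all rotation stay as they were. Four in five of 79 counted steps of the class show a correction from -3.5 kcal/mol to -0.3 kcal/mol, median -1.8 kcal/mol; this step's correction lies at the lower end of that range. For a further step of the class: its electronic barrier less 1.8 kcal/mol, margin 1.7 kcal/mol: enough in at least four of five counted steps. 55.3 kcal/mol less 1.8 kcal/mol leaves 53.5 kcal/mol; computed: 51.8 kcal/mol; the gap, 1.7 kcal/mol, lies inside the margin.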